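`c1coc(-c2cc[c:4]([N:3]=[N+:2]=[N-:8])[n:1]c2)c1`

Notes on one ring closure, for later use. C4 carries the azide group through N3, and the chain runs N3, N2, N8, with N8 at its free end. As drawn, N2 has a formal plus charge and N8 a formal minus charge. Right next to C4 in the ring stands N1, the pyridine nitrogen, which bears no substituent. The other ring neighbour of C4 is a ring CH. The whole molecule is `[N-:8]=[N+:2]=[N:3][c:4]1ccc(-c2ccco2)c[n:1]1`.

Walking around the pyridine ring from N1, away from C4, I meet a ring CH, then the carbon that holds the furan ring, then two more ring CH units, and I am back at C4. The furan ring is attached through its carbon next to the furan oxygen. Its pyridine carbon lies para to C4 and is separated from N1 by one ring CH. Neither ring carbon of that link is a labelled atom.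

With labels, the reaction is `c1coc(-c2cc[c:4]([N:3]=[N+:2]=[N-:8])[n:1]c2)c1>>c1coc(-c2cc[c:4]3[n:3][n:2][n:8][n:1]3c2)c1`. The free end of the chain bonds to the ring nitrogen within the same molecule: N1-N8 forms, and C4-N3 gains double-bond character. As drawn, no bond breaks.

The product is `c1coc(-c2cc[c:4]3[n:3][n:2][n:8][n:1]3c2)c1`. It has a five-membered ring fused to a six-membered ring, with the furan ring attached to the six-membered one. Around the fused ring the atoms run C4, N3, N2, N8, N1, which makes four nitrogens and one carbon. C4 and N1 are the two fusion atoms, shared by both rings. The formal charges of the chain are gone in the drawn product. The furan ring stays on the same carbon, one ring CH away from N1.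

A card of this reaction's class is counted over 53 reactions that we have computed ourselves, each with a path that joins its two ends; each is, as drawn, an azide-tetrazole ring closure; all of them start from a 2-azidopyridine with a group at position 5. Energies are electronic energies at ωB97M-V/def2-TZVP//B3LYP-D3(BJ)/def2-SVP in the gas phase; a barrier counts from the minimum at the reactant end of the path. From 19.9 kcal/mol to 20.5 kcal/mol run the middle eight tenths of the card's barriers; the median of all is 20.2 kcal/mol. With each member left out in turn, the median of the others misses its barrier by 0.2 kcal/mol on the mean and comes within two kcal/mol for 100% of them. Left out in its turn, this reaction is given 20.2 kcal/mol. Calculated, the barrier is 20.0 kcal/mol. Against the card's middle eight tenths this barrier lies at the span's lower edge. The estimate came out 0.2 kcal/mol too high, a miss about as large as the card's mean error of 0.2 kcal/mol. At the saddle point, N1-N8 measures 1.97 Å to 1.98 Å in eight of ten of the card's reactions, 1.98 Å by the card's estimate and 1.98 Å in the calculation. As judged by how far its bonds have changed, the saddle point is early.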